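What can be read off the drawing alone? The reactant is `CC(=O)N[CH:6]=[O:7]`. A nitrogen atom carries two acyl groups: on one side an acetyl group with its methyl end, on the other a formyl group. The formyl carbon is C6. It holds the hydrogen H6, the doubly bonded oxygen O7, and the nitrogen. Nothing else sits on C6, and O7 has no partner but C6.

The product is `CC(=O)[NH+]=[C-:6][OH:7]`. The former H6 now stands on O7, and C6 has only two neighbours left, the nitrogen and O7. The drawing puts a negative formal charge on C6 and a positive one on the nitrogen, with a double bond between them. The acetyl group is drawn unchanged.

So the list of changes is short. C6-H6 breaks. O7-H6 forms. C6-O7 drops to a single bond. The hydrogen moves from one atom to its direct neighbour, so the reacting atoms C6, O7 and H6 close a ring of three atoms at the transition state.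

The drawing leaves several things open, and a sceptic has to list them. How high is the climb for such a shift? Where on the way does the top lie? How are the two bonds to H6 placed against each other along the way? Does the path hold a stop between its ends?

Words need fixing ahead of any number. On the bonds, charges are IAO charges and bond orders are Wiberg bond orders in the IAO basis. On the energies, what follows is electronic energy at B3LYP-D3(BJ)/def2-SVP in the gas phase wherever nothing else is named, with each barrier counted from the minimum at the reactant end of the path.

Start near the reactant end of the stretch and look at H6 between its two partners. The calculation gives that 14% into the stretch of the path in which the bonds change, the electronic energy at B3LYP-D3(BJ)/def2-SVP in the gas phase stands at 77.7 kcal/mol above the minimum at the reactant end of the path; O7-H6 is 1.32 Å long (bond order 0.17), C6-H6 is 1.19 Å long (0.70).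

Where, then, is the top? The calculation finds that the transition state lies at 32% of the stretch of the path in which the bonds change, and judged by how far the bond changes have come, the transition state is early. How high is it? The calculation gives an 81.8 kcal/mol barrier in electronic energy above the minimum at the reactant end of the path at B3LYP-D3(BJ)/def2-SVP in the gas phase. One method is one witness, and a second one is worth hearing on the same geometry. That check gives a 79.3 kcal/mol barrier in electronic energy above the minimum at the reactant end of the path at ωB97M-V/def2-TZVP//B3LYP-D3(BJ)/def2-SVP in the gas phase.

Next comes the question of the two bonds to H6, each taken by its own midpoint. For the bond to carbon, C6-H6 reaches half of its change at 38% of the stretch of the path in which the bonds change. For the bond to oxygen, O7-H6 reaches half of its change at 44% of that stretch.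

Is there a resting place on the way? By the calculation, the path runs in one stage.

What remains is the product end. There the things to look at are the distance of H6 from the carbon it left, its bond to O7, and the energy that the molecule still carries. The calculation shows that 97% into the stretch of the path in which the bonds change, the electronic energy at B3LYP-D3(BJ)/def2-SVP in the gas phase stands at 55.2 kcal/mol above the minimum at the reactant end of the path; O7-H6 is 0.98 Å long (bond order 0.78), C6-H6 is 1.62 Å long (0.05).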